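Notes to self on the addition of `C[C:2]#[N+:9][O-:4]` to `CO/[CH:1]=[CH:8]/C=O`, giving `CO[C@H:1]1[O:4][N:9]=[C:2](C)[C@@H:8]1C=O`. On seeing the structures, the forecaster thought of a cycloaddition that would close a five-membered ring through a single transition state. The forecaster reasoned that the methoxy group on C1 would push electron density toward C8, and that the aldehyde on C8 would leave C1 as the electrophilic end. To the forecaster, O4 should be the nucleophilic terminus of the other molecule and C2 its electrophilic one. It reasoned that this pairing of ends would be the matched one, so the barrier should sit below that of an unactivated alkene. The forecaster expected the carbon-carbon contact to be the tighter of the two new contacts, since it thought that C8 would be the richest centre for attack by C2. The forecaster argued that the oxygen end would be the poorer partner at that point, and that its distance to carbon should come out as the longer one. In the forecaster's view the transition state would be early, with both new bonds still long.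

Now what can be read off the drawings. C2-C8 forms and O4-C1 forms, and the product ring contains C1, O4, N9, C2 and C8. For naming: partner A is `C[C:2]#[N+:9][O-:4]`, which bears C2, O4 and N9, and partner B is `CO/[CH:1]=[CH:8]/C=O`, which bears C1 and C8. The reacting atoms form a ring of five atoms at the saddle point, and there the aldehyde carbonyl group is s-trans to the reacting C1-C8 double bond.

Geometry comes next. The optimised saddle point has a C2-C8 distance of 2.18 Å at the transition state. The forecast of 2.18 Å for C2-C8 came out exactly right, which counts as a hit. At the other end of the ring the structure shows an O4-C1 distance of 2.26 Å. On that contact, the forecast of 2.45 Å for O4-C1 came out 0.19 Å too long. For reference, the finished ring has a C2-C8 distance of 1.52 Å at the product end of the path and an O4-C1 distance of 1.44 Å.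

Before any energies, the convention: the level is ωB97M-V/def2-TZVP//B3LYP-D3(BJ)/def2-SVP in the gas phase and the energies are given in electronic energy, unless something else is named; a barrier is counted from the separated molecules. It helps to see what the climb is made of, and here the 22.0 kcal/mol of electronic energy to distort partner A, the 7.6 kcal/mol of electronic energy to distort partner B and the electronic interaction energy of -22.7 kcal/mol between them add up to the barrier of 6.9 kcal/mol in electronic energy above the separated molecules at B3LYP-D3(BJ)/def2-SVP in the gas phase. Between the two partners, the electronic distortion energy of partner B at B3LYP-D3(BJ)/def2-SVP in the gas phase, 7.6 kcal/mol, is smaller than that of partner A, 22.0 kcal/mol. The orbital side I want to remember too: the gap from the HOMO of partner B to the LUMO of partner A at B3LYP-D3(BJ)/def2-SVP, 7.4 eV, is larger than the gap from the HOMO of partner A to the LUMO of partner B at B3LYP-D3(BJ)/def2-SVP, 5.5 eV. At the level used for the energies, the calculation finds a 10.7 kcal/mol barrier in electronic energy above the separated molecules at ωB97M-V/def2-TZVP//B3LYP-D3(BJ)/def2-SVP in the gas phase. As to this height, the blind forecast of 10.5 kcal/mol for the barrier in electronic energy above the separated molecules at ωB97M-V/def2-TZVP//B3LYP-D3(BJ)/def2-SVP in the gas phase came out 0.2 kcal/mol too low, which counts as a hit. The other side of the profile is a -44.2 kcal/mol reaction energy in electronic energy between the separate, relaxed molecules of the two sides at ωB97M-V/def2-TZVP//B3LYP-D3(BJ)/def2-SVP in the gas phase.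

How far have the bonds come at the saddle point? A word on definitions: charges are IAO charges and bond orders are Wiberg bond orders in the IAO basis, at B3LYP-D3(BJ)/def2-SVP. The analysis gives C2-C8 with a bond order of 0.29 at the transition state and O4-C1 with a bond order of 0.24. Expressed as progress, C2-C8 has covered 31% of the way to its product bond order, and O4-C1 has covered 25% of the way to its product bond order. Also worth noting for later: on average the two forming bonds stand at 28% of their change in bond order. Charge moves between the partners as well: partner A has taken up 0.04 e of charge at the transition state. Position along the path: the blind forecast that the transition state would be early holds: this is an early transition state.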